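A: Take `C[N:4](C)[C@H:7](N)[CH2:8][C:5]#N>>N[CH:7]=[CH2:8].C[N:4](C)[C:5]#N`. The forecaster thought of a four-centre group transfer, in which the dimethylamino group would move from C7 to C5.

B: Before the reasoning, what does the drawing itself give us?

A: N4 carries two methyl groups and is bonded to C7, which also bears a primary amino group. C7 is joined to the methylene carbon C8, and C8 is joined to the cyano carbon C5. N4-C5 forms, C8-C5 and C7-N4 break, and C7-C8 gains double-bond character. The fragment holding C7 and C8 is `[CH2:8]=[CH:7]N`. The fragment holding N4 and C5 is `C[N:4](C)[C:5]#N`, where C5 keeps its bond to the nitrile nitrogen. The reacting atoms N4, C7, C8 and C5 make a ring of four atoms at the transition state.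

B: What would someone seeing only those structures make of the climb?

A: The forecaster reasoned that a four-centre shift would be awkward for the orbitals. It expected the primary amino group to donate toward C7 as C7-N4 lengthened, and it expected the cyano group to accept the lone pair of N4. Even so, it judged that breaking a carbon-carbon and a carbon-nitrogen bond in one four-centre arrangement would set the height of the barrier.

B: And the two breaking bonds at the saddle point?

A: The forecaster expected C7-N4 and C8-C5 to be stretched to comparable lengths, with the stronger C8-C5 the longer of the two.

B: Where along the path should the transition state lie?

A: The forecaster reasoned that bond breaking and bond forming would be balanced, so that the transition state should sit midway between reactant and products.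

B: Now the calculation. What marks the saddle point?

A: The optimised structure has a single imaginary frequency of 329i cm-1. C7-N4 makes up 71% of the stretching of the three forming and breaking bonds in the imaginary mode.

B: And the other two bonds in that mode?

A: N4-C5 makes up 14% of the stretching of the three forming and breaking bonds in the imaginary mode, and C8-C5 makes up 15% of the stretching of the three forming and breaking bonds in the imaginary mode.

B: Take the carbon-carbon bond next. What are its lengths?

A: The calculation has a C8-C5 distance of 1.46 Å at the reactant end of the path and a C8-C5 distance of 1.63 Å at the transition state. The forecast of 2.10 Å for C8-C5 came out 0.47 Å too long.

B: And the carbon-nitrogen bond that breaks?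

A: Here the path shows a C7-N4 distance of 1.46 Å at the reactant end of the path and a C7-N4 distance of 2.18 Å at the transition state. The forecast of 2.00 Å for C7-N4 came out 0.18 Å too short.

B: What about the new bond to the cyano carbon?

A: That one stands at an N4-C5 distance of 1.53 Å and at an N4-C5 distance of 1.33 Å at the product end of the path.

B: Then to the energy. How high is the climb?

A: Barriers are counted from the minimum at the reactant end of the path; unless something else is named they are given in electronic energy, in the gas phase, at M06-2X/def2-TZVP//B3LYP-D3(BJ)/def2-SVP. The computed step has a barrier in electronic energy above the minimum at the reactant end of the path at M06-2X/def2-TZVP//B3LYP-D3(BJ)/def2-SVP in the gas phase that comes to 68.7 kcal/mol. The blind forecast of 55.0 kcal/mol for the barrier in electronic energy above the minimum at the reactant end of the path at M06-2X/def2-TZVP//B3LYP-D3(BJ)/def2-SVP in the gas phase came out 13.7 kcal/mol too low.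

B: And what separates the two ends of the path?

A: The step comes with a 17.2 kcal/mol reaction energy in electronic energy between the minima at the two ends of the path at M06-2X/def2-TZVP//B3LYP-D3(BJ)/def2-SVP in the gas phase.

B: Now the look of the transition state. How far has each bond come?

A: By bond order is meant the Wiberg bond order in the IAO basis, by charge the IAO charge, at B3LYP-D3(BJ)/def2-SVP. The saddle point has a bond order of 0.80 for N4-C5 at the transition state, a bond order of 0.77 for C8-C5 and a bond order of 0.33 for C7-N4. Beside them stands a bond order of 1.11 for C7-C8.

B: And as progress from one end of the path to the other?

A: N4-C5 stands at 65% of its change in bond order, and C7-N4 stands at 67% of its change in bond order. C8-C5 stands at 27% of its change in bond order.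

B: What is the sequence along the path?

A: Along the path N4-C5 and C7-N4 change together, and along the path C8-C5 lags behind C7-N4. Along the path the bonds change in one stage.

B: And the three bonds as a group?

A: The three forming and breaking bonds have made 53% of their change in bond order on average at the transition state. The blind forecast that the transition state would be central holds: the transition state is central.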